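In `CO[C:1](C)=[CH2:3].FC(F)(F)[C:4](=[O:9])[O:2][OH:10]>>CO[C@@:1]1(C)[CH2:3][O:10]1.FC(F)(F)[C:4]([OH:9])=[O:2]` the bonds to be made are C3-O10, C1-O10 and H10-O9, and the bonds to be broken are O10-H10 and O10-O2. The step drawn here, read from left to right, is an epoxidation of an alkene by a peracid (the Prilezhaev reaction). The alkene `[CH2:3]=[C:1](C)OC` carries its double bond between C1 and C3. C3 is a methylene end with two hydrogens, and C1 bears a methyl group and a methoxy group, whose oxygen is joined directly to C1. The peracid `[O:9]=[C:4]([O:2][OH:10])C(F)(F)F` is built as a chain: a trifluoromethyl group stands on the carbonyl carbon C4, O9 is the carbonyl oxygen, and O2 links C4 to the peroxide oxygen O10, which carries H10. O10 is the oxygen that passes to the alkene: it parts from O2 and becomes attached to both carbons of the double bond, and C3-C1 drops to a single bond. H10 passes from O10 to the carbonyl oxygen O9 in the same step. At C4 the two oxygens exchange their roles: C4-O9 drops to a single bond, and O2-C4 rises to a double bond. The methyl, methoxy and trifluoromethyl groups stand on the same atoms on both sides of the drawn reaction. New in `CO[C@@:1]1(C)[CH2:3][O:10]1` is a three-membered ring of C1, C3 and O10, in which C1 is a stereocentre bearing the methyl and methoxy groups. The other product, `O=C(O)C(F)(F)F`, is trifluoroacetic acid. The geometries come from B3LYP-D3(BJ)/def2-SVP; the barriers, electronic energies in the gas phase, count from the complex of the two partners. Counted from the separated molecules this step's barrier at B3LYP-D3(BJ)/def2-SVP is 1.1 kcal/mol: the two first bind to a complex 8.9 kcal/mol below them, and it is from that complex that the climb to the saddle point starts; so the barriers here count from it. Keep basis-set superposition in mind: with a double-zeta basis, partners that sit close use each other's basis functions, so the complex and the saddle point both come out a few kcal/mol too low relative to the separated molecules. This step's barrier reads 10.0 kcal/mol at B3LYP-D3(BJ)/def2-SVP and 8.6 kcal/mol at B3LYP-D3(BJ)/def2-TZVP, a move by -1.4 kcal/mol. Over 176 steps of the class, computed alike, that change has a median of -1.3 kcal/mol; its middle eight tenths run from -2.6 kcal/mol to -0.6 kcal/mol: this step lies inside that span. What to allow for on a next step of this class computed alike: 1.3 kcal/mol around the barrier at B3LYP-D3(BJ)/def2-SVP with the class's median added, as in eight of ten or more of these steps. For this step the sum is 8.7 kcal/mol and the barrier at B3LYP-D3(BJ)/def2-TZVP 8.6 kcal/mol: 0.1 kcal/mol apart, within the allowance; taken as it is, the barrier at B3LYP-D3(BJ)/def2-SVP misses that at B3LYP-D3(BJ)/def2-TZVP by 1.4 kcal/mol; this step is itself among the 176 steps counted.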